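Which bonds change in the step `C[CH:6]([NH:1][CH:9]1CC1)[CH2:8]O>>C/[CH:6]=[NH+:1]\[C-:9]1CC1.O[CH3:8]`, and where does its barrier stand among the steps of its class?

C8-H9 has to be made, C9-H9 and C6-C8 have to be broken, and C6-N1 rises to a double bond. Steps of two public data sets, computed anew, with the same pattern of forming, breaking and order-changing bonds between the same elements make up its class.

The reactant, `C[CH:6]([CH2:8]O)[NH:1][CH:9]1CC1`, is an amino alcohol with a secondary amine nitrogen, N1. N1 carries one hydrogen and two carbon substituents: C6 on the open chain and C9 in a cyclopropane ring. C6 is a methine carbon that bears a hydrogen, a methyl group, N1 and C8. C8 is a methylene carbon that bears a hydroxyl group. C9 is also a methine carbon: it bears H9 and N1, and it is joined to the two methylene carbons of the three-membered ring. The reacting atoms therefore form the chain C8, C6, N1, C9, with H9 on C9 at one end and the hydroxyl group on C8 at the other.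

One molecule gives two. H9 is lost from C9 and becomes bonded to C8, and C6-C8 breaks in the same step. The fragment that leaves is methanol, `[CH3:8]O`, in which C8 now bears three hydrogens and the hydroxyl group. The other fragment, `C/[CH:6]=[NH+:1]\[C-:9]1CC1`, has the new double bond between C6 and N1. As drawn, N1 keeps its hydrogen and now bears a formal positive charge, while C9 has no hydrogen and bears a formal negative charge. The three-membered ring, the methyl group and the hydroxyl group are untouched.

Counted from the minimum at the reactant end of the path: electronic energies, gas phase, geometries from B3LYP-D3(BJ)/def2-SVP throughout. -0.3 kcal/mol: by so much this step's barrier moves from B3LYP/def2-SVP, 83.8 kcal/mol, to B3LYP-D3(BJ)/def2-SVP, 83.5 kcal/mol. Its class, 48 steps computed alike, has a median of -0.2 kcal/mol for that change, with eight of ten from -0.7 kcal/mol to +0.2 kcal/mol: this step lies inside that span. The class's median move, -0.2 kcal/mol, is small: what counts on a next step of this class computed alike is the allowance: the barrier at B3LYP/def2-SVP with the median added came within 0.5 kcal/mol of the barrier at B3LYP-D3(BJ)/def2-SVP in eight of ten or more of these steps. On this step itself 83.8 kcal/mol with the median added gives 83.6 kcal/mol, 0.1 kcal/mol from the 83.5 kcal/mol at B3LYP-D3(BJ)/def2-SVP: within that allowance; taken as it is, the barrier at B3LYP/def2-SVP misses that at B3LYP-D3(BJ)/def2-SVP by 0.3 kcal/mol; this step is one of the 48 steps counted. This step's barrier is better taken from ωB97M-V/def2-TZVP, which on the same geometries gives 92.0 kcal/mol.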